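`CC(=O)[N-:4][N+:5](C)=[CH2:2].CNC(=O)[CH:7]=[CH2:1]`

As drawn, an acetyl group and a formal negative charge sit on N4 of the azomethine imine, while its middle atom, N5, carries a methyl group and a formal positive charge, and a methylcarbamoyl group sits on C7 of the alkene: `CC(=O)[N-:4][N+:5](C)=[CH2:2].CNC(=O)[CH:7]=[CH2:1]>>CNC(=O)[C@@H:7]1[N:4](C(C)=O)[N:5](C)[CH2:2][CH2:1]1`. As drawn, from left to right, this step is a 1,3-dipolar cycloaddition of an azomethine imine to an alkene. In the azomethine imine, N5 is double-bonded to C2, a methylene end. In the alkene, C1 is likewise a methylene end, double-bonded to C7, which carries one hydrogen beside the methylcarbamoyl group. Two bonds form: C2-C1 joins the two methylene ends, and N4-C7 joins the charged nitrogen to the substituted alkene carbon. C2-N5 drops to a single bond, and C1-C7 drops to a single bond. The product holds a new five-membered ring of N4, N5, C2, C1 and C7, in which N4 and N5 are formally neutral, C2 and C1 are ring methylene groups, and C7 is a stereocentre of one drawn configuration. The transition state in question is exo, with methylcarbamoyl as the reference group, and has that group's carbonyl s-trans to the reacting C1-C7 double bond. Measured from the separated molecules, the two barriers share one level, B3LYP-D3(BJ)/def2-SVP in the gas phase, which also gave geometries and harmonic frequencies; in this class two molecules meet at the saddle point. Vibrations keep half a quantum each even at absolute zero: the zero-point energy; its change on the way to the saddle point goes into the barrier. For this step the calculation gives 2.7 kcal/mol in electronic energy and 4.1 kcal/mol with zero-point energy: its correction is +1.4 kcal/mol. +1.5 kcal/mol is the median correction over 101 of the class's steps, and +1.2 kcal/mol to +1.7 kcal/mol holds four in five of them; the step told here lies inside that range. A margin of 0.3 kcal/mol around the electronic barrier plus 1.5 kcal/mol took in at least four in five of these steps: keep it for a further step. Tried on this step: 2.7 kcal/mol and 1.5 kcal/mol add up to 4.2 kcal/mol; the calculation gives 4.1 kcal/mol: 0.1 kcal/mol off, inside the margin.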